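Every bond stays in place here, and the drawing at the end is the drawing at the start. I look at the molecule: `c1(Cl)c([cH:2][c:3]([c:4]([Cl:7])c1)-[c:9]1[n:1]c(nc2[nH]c(C)c([c:6]12)[Cl:8])C)OC`. The neural network potential OrbMol v2 gave both energies and geometries. I find a benzene ring joined through C9-C3 to a pyrimidine ring, and that pyrimidine ring is fused to a pyrrole ring. The step is the passage of two linked aromatic rings through a common plane. I go round the benzene ring first. It carries a methoxy group and two chlorines, and the methoxy group sits on the ring carbon bonded to C2. Then I go round the other partner. The pyrimidine ring carries a methyl group. The pyrrole ring carries a second methyl group and Cl8, and Cl8 sits on the carbon bonded to C6. Of the four atoms beside the axis, N1 is bare, C6 belongs to a fused ring, C2 bears a hydrogen and C4 bears a chlorine. Going through the plane brings C6 past C2 and N1 past C4. The drawing leaves me with questions. How far from one plane do the rings stand at the start? Which atoms get tightest on each edge? Does the angle at C9 open up? Does the bond C9-C3 stretch? What does the passage cost, and do start and end lie level? I take the turning first. At the start the twist of one ring against the other is about 65°, at the saddle point 2°, at the end about 70°. At the saddle point the torsion angle C6-C9-C3-C4 comes to 177°. Now I look at the two edges. Where C6 passes C2, Cl8···H2 closes to 2.24 Å at the saddle. On the edge where N1 faces C4, the closest contact at the transition state is N1···Cl7 at 2.78 Å. Now I check the frame around the axis. The angle C6-C9-C3 is 122° at the start, 129° at the saddle point and 122° at the end. C9-C3 is 1.49 Å at the start, 1.50 Å in the transition state and 1.49 Å at the end. The potential stands in for ωB97M-V/def2-TZVPD. I turn to the cost. The zero is the starting form, with gas-phase electronic energy. The step carries a barrier of 13.9 kcal/mol. A single initial conformer stands behind the barrier. The end lies at 0.0 kcal/mol against the start, which counts as level. The passage with C6 facing C4 was not computed.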